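What exactly is on the page? The step as drawn is `Cc1ccc([C:4]2=[CH:1][CH:8]=[CH:9][C@@:3]2(C)[CH:6]=O)cc1>>Cc1ccc([C@:4]2([CH:6]=O)[CH:1]=[CH:8][CH:9]=[C:3]2C)cc1`. Both structures hold a five-membered carbon ring. In the reactant, C3 bears a methyl group and a formyl group, whose carbon is C6. Its ring neighbour C4 bears a para-tolyl group and carries no hydrogen. In the product, the formyl group stands on C4 beside the para-tolyl group, and C3 keeps its methyl group.

That much fixes the bookkeeping. C6-C4 forms and C6-C3 breaks. Inside the ring, C3-C9 rises to a double bond, and C1-C8 rises to a double bond. C4-C1 drops to a single bond, and C8-C9 drops to a single bond.

As drawn, from left to right, this step is a [1,5]-sigmatropic shift of an acyl group around a cyclopentadiene ring.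

A sceptic now has to ask what the word barrier refers to. How high does the saddle point stand? From which structure is that height counted? Does the figure stay put on the same geometries at other levels? And where does the step end up? Before any height can be quoted, the terms of the count have to be fixed. What follows is electronic energy at ωB97M-V/def2-TZVP on geometries from B3LYP-D3(BJ)/def2-SVP in the gas phase wherever nothing else is named, with each barrier counted from the reactant at its lowest located minimum.

On those terms, the saddle point stands at a barrier of 16.7 kcal/mol in electronic energy above the reactant at its lowest located minimum at ωB97M-V/def2-TZVP//B3LYP-D3(BJ)/def2-SVP in the gas phase.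

Is that the one possible count? The path has a starting structure of its own, so the same saddle point can be measured from there as well. Taken that way, the calculation has a barrier of 14.3 kcal/mol in electronic energy above the minimum at the reactant end of the path at ωB97M-V/def2-TZVP//B3LYP-D3(BJ)/def2-SVP in the gas phase.

Next comes the test of level, with the structures left untouched. Keeping the structures of the saddle point and of the minima on both sides as B3LYP-D3(BJ)/def2-SVP gave them, the barrier in electronic energy above the reactant at its lowest located minimum in the gas phase is 17.3 kcal/mol at B3LYP-D3(BJ)/def2-SVP, 16.0 kcal/mol at M06-2X/6-311+G(d,p), 17.7 kcal/mol at ωB97X-D/def2-SVP and 16.7 kcal/mol at ωB97M-V/def2-TZVP.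

What does each change amount to when set against the level that supplied the geometries? Going from B3LYP-D3(BJ)/def2-SVP to M06-2X/6-311+G(d,p)//B3LYP-D3(BJ)/def2-SVP, in electronic energy in the gas phase, lowers the barrier, counted from the reactant at its lowest located minimum, by 1.3 kcal/mol. For the other comparison, going from B3LYP-D3(BJ)/def2-SVP to ωB97X-D/def2-SVP//B3LYP-D3(BJ)/def2-SVP, in electronic energy in the gas phase, moves the barrier, counted from the reactant at its lowest located minimum, by 0.3 kcal/mol, which counts as about the same.

One question remains open: where does the step lead?

The path ends with a 2.7 kcal/mol reaction energy in electronic energy between the minima at the two ends of the path at B3LYP-D3(BJ)/def2-SVP in the gas phase.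

The calculation also has a 1.8 kcal/mol reaction energy in electronic energy between the minima at the two ends of the path at ωB97M-V/def2-TZVP//B3LYP-D3(BJ)/def2-SVP in the gas phase.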